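Let us start with what the drawing tells us. Here is the reactant, `CCC(=O)[C@H:9]([CH:1]=[CH2:4])[O:3][C:8](OC)=[CH2:7]`. C9 carries three things: the propanoyl group, the vinyl group made of C1 and C4, and the oxygen O3. O3 in turn is bonded to C8, and C8 bears a methoxy group and the terminal methylene C7. Walking from C7 through C8, O3, C9 and C1 to C4, we pass six atoms in a chain, with a double bond at either end of it.

Now the product, `CCC(=O)/[CH:9]=[CH:1]\[CH2:4][CH2:7][C:8](OC)=[O:3]`. The two methylene ends are joined: C7-C4 forms. The carbon-oxygen link in the middle of the chain is gone: O3-C9 breaks. Around these two events the double bonds move over. C8-O3 rises to a double bond, which turns C8 into the carbon of a methyl ester. C9-C1 rises to a double bond as well, now next to the ketone. C7-C8 drops to a single bond, and C1-C4 drops to a single bond. At the saddle point the reacting atoms form a ring of six atoms, in a chair shape, with the ketone carbonyl s-cis to the forming C9-C1 double bond. That saddle point and the minima on both sides of it are optimised at B3LYP-D3(BJ)/def2-SVP in the gas phase; every further level we write up is a single point on those structures.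

What do we want to know? How high is the climb to this chair, and by how much does that height differ from one level to the next? Before any energy goes on the board we fix the convention: what follows is electronic energy at B3LYP-D3(BJ)/def2-SVP in the gas phase wherever nothing else is named, with each barrier counted from the reactant at its lowest located minimum.

We take the shifts ahead of the heights, starting with a change of basis set alone. In electronic energy in the gas phase, the change from B3LYP-D3(BJ)/def2-SVP to B3LYP-D3(BJ)/6-31G(d)//B3LYP-D3(BJ)/def2-SVP lowers the barrier, counted from the reactant at its lowest located minimum, by 2.0 kcal/mol. Next we go over to another functional with that basis set. In electronic energy in the gas phase, the change from B3LYP-D3(BJ)/def2-SVP to M06-2X/6-31G(d)//B3LYP-D3(BJ)/def2-SVP raises the barrier, counted from the reactant at its lowest located minimum, by 6.3 kcal/mol. Then comes the third level on our board. In electronic energy in the gas phase, the change from B3LYP-D3(BJ)/def2-SVP to ωB97X-D/def2-TZVP//B3LYP-D3(BJ)/def2-SVP raises the barrier, counted from the reactant at its lowest located minimum, by 6.5 kcal/mol.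

With the shifts written down, we put the heights beside them, in the same order of levels: keeping the structures of the saddle point and of the minima on both sides as B3LYP-D3(BJ)/def2-SVP gave them, the barrier in electronic energy above the reactant at its lowest located minimum in the gas phase is 19.8 kcal/mol at B3LYP-D3(BJ)/def2-SVP, 17.8 kcal/mol at B3LYP-D3(BJ)/6-31G(d), 26.0 kcal/mol at M06-2X/6-31G(d) and 26.2 kcal/mol at ωB97X-D/def2-TZVP.

That leaves the other side of the step, from the reactant to the unsaturated keto ester. How does the reaction energy come out at each level? For the geometry's own level we write a -39.1 kcal/mol reaction energy in electronic energy between the separate, relaxed molecules of the two sides at B3LYP-D3(BJ)/def2-SVP in the gas phase. With the other basis set the calculation gives a -40.6 kcal/mol reaction energy in electronic energy between the separate, relaxed molecules of the two sides at B3LYP-D3(BJ)/6-31G(d)//B3LYP-D3(BJ)/def2-SVP in the gas phase. The next entry is a -37.6 kcal/mol reaction energy in electronic energy between the separate, relaxed molecules of the two sides at M06-2X/6-31G(d)//B3LYP-D3(BJ)/def2-SVP in the gas phase. The final line on the board is a -38.4 kcal/mol reaction energy in electronic energy between the separate, relaxed molecules of the two sides at ωB97X-D/def2-TZVP//B3LYP-D3(BJ)/def2-SVP in the gas phase.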